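Student: Which bonds are made and which are broken in this step, `CCC(=O)[C:2]1=[C:9](Cl)[C:6](=O)[C:5](=[O:1])[N:3]1C>>CCC(=O)/[C:2]([C:9](Cl)=[C:6]=O)=[N:3]\C.[C-:5]#[O+:1]`?

Tutor: Two bonds have to break, N3-C5 and C5-C6. The step drawn here, read from left to right, is a loss of carbon monoxide from a pyrrole-2,3-dione to an imidoylketene. The left side is one molecule, `CCC(=O)[C:2]1=[C:9](Cl)[C:6](=O)[C:5](=[O:1])[N:3]1C`, with a five-membered ring of N3, C2, C9, C6 and C5. N3 carries a methyl group, C2 carries a propanoyl group, and C9 carries the chlorine atom. C6 and C5 are neighbouring ring carbons, each with a carbonyl oxygen, and the oxygen on C5 is O1. The right side is two molecules. One is the open-chain `CCC(=O)/[C:2](=[N:3]\C)[C:9](Cl)=[C:6]=O`; the other is carbon monoxide, `[C-:5]#[O+:1]`, made of C5 and O1 and drawn with a formal negative charge on C5 and a formal positive charge on O1. No pair of separate atoms gets a new bond. N3-C2 rises to a double bond. C9-C2 drops to a single bond. C6-C9 rises to a double bond, and C9 and C6 are the two carbons of the ketene unit, with the oxygen on C6. C5-O1 rises to a triple bond.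

Both levels are run on one set of geometries, from B3LYP-D3(BJ)/def2-SVP; reaction energies are differences between the separate, relaxed molecules of the two sides; electronic energies in the gas phase are used throughout. The reaction energy of this step is 45.0 kcal/mol at B3LYP-D3(BJ)/def2-SVP, 34.8 kcal/mol at B3LYP-D3(BJ)/def2-TZVP: the reaction energy shifts by -10.2 kcal/mol. In this class, with 226 steps counted, the median shift is -9.1 kcal/mol and eight of ten fall between -9.6 kcal/mol and -8.5 kcal/mol; among those counted, this step lies under that span. For a further step in this class, its reaction energy at B3LYP-D3(BJ)/def2-SVP less 9.1 kcal/mol stands for the one at B3LYP-D3(BJ)/def2-TZVP, usually to within 0.6 kcal/mol, as far as that span reaches from the median; it is the shift's spread that the margin measures: how near either level comes to the true value is another matter. On this step: 45.0 kcal/mol less 9.1 kcal/mol gives 35.9 kcal/mol; the calculation at B3LYP-D3(BJ)/def2-TZVP has 34.8 kcal/mol, 1.1 kcal/mol away, outside the margin.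

How often such an estimate holds was counted on some computed cases of the class; for further cases it may hold less often.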